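When the oxygen-bridged bicycle `Clc1ccc([C:9]2=[CH:8][C@@H:2]3[CH:5]=[CH:6][C@H:4]2O3)cc1` comes apart, which of its two carbon-carbon double bonds leaves as the alkyne: the bare one, or the one that carries the chlorophenyl group? The drawn structure contains a six-membered carbon ring, spanned by one oxygen atom between the bridgehead carbons C2 and C4. C2 is bonded to C5 and C8, and C4 is bonded to C6 and C9. C5 and C6 share a double bond and carry only hydrogen; C8 and C9 share the other double bond, and the aryl group stands on C9. Each of these two-carbon bridges can depart, and each departure breaks two bonds and leaves the oxygen atom in a furan ring of five atoms.

Path 1 is `Clc1ccc([C:9]2=[CH:8][C@H:2]3O[C@@H:4]2[CH:6]=[CH:5]3)cc1>>Clc1ccc(-[c:9]2[cH:8][cH:2]o[cH:4]2)cc1.[CH:5]#[CH:6]`. Here C2-C5 and C4-C6 break, and C6-C5 becomes the triple bond of acetylene. C2-C8 and C9-C4 gain double-bond character, while C8-C9 drops to a single bond. The aryl group stays on the furan ring, which is built from C2, C8, C9, C4 and the oxygen atom.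

Path 2 is `Clc1ccc([C:9]2=[CH:8][C@H:2]3O[C@@H:4]2[CH:6]=[CH:5]3)cc1>>Clc1ccc([C:9]#[CH:8])cc1.o1[cH:2][cH:5][cH:6][cH:4]1`. Here C2-C8 and C4-C9 break, and C9-C8 becomes the triple bond of the departing arylalkyne. C2-C5 and C6-C4 gain double-bond character, while C5-C6 drops to a single bond. The furan ring built from C2, C5, C6, C4 and the oxygen atom carries only hydrogen on its carbons.

Three questions are open. How far have the breaking bonds come at each transition state, how high is each barrier, and do the two saddle points differ in character?

Bond changes need a measure: bond orders are Wiberg bond orders in the IAO basis, at B3LYP-D3(BJ)/def2-SVP. On path 1, the bonds to follow are those from the bridgeheads to the bare bridge: C2-C5 has covered 63% of the way to its product bond order at the transition state of path 1, and C4-C6 has covered 57% of the way to its product bond order. On path 2, the bonds to follow are those from the bridgeheads to the aryl-bearing bridge: C2-C8 has covered 47% of the way to its product bond order at the transition state of path 2, and C4-C9 has covered 70% of the way to its product bond order.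

Energies come next, and both paths share one starting structure. For all of them, the level is ωB97M-V/def2-TZVP//B3LYP-D3(BJ)/def2-SVP in the gas phase and the energies are given in electronic energy, unless something else is named; a barrier is counted from the reactant at its lowest located minimum. The barrier in electronic energy above the reactant at its lowest located minimum at ωB97M-V/def2-TZVP//B3LYP-D3(BJ)/def2-SVP in the gas phase on path 1, 41.7 kcal/mol, and that on path 2, 41.8 kcal/mol, are about the same. Do these two barriers separate the paths? In the calculation, the barrier in electronic energy above the reactant at its lowest located minimum at ωB97M-V/def2-TZVP//B3LYP-D3(BJ)/def2-SVP in the gas phase of path 2 and that of path 1 lie 0.1 kcal/mol apart, which counts as about the same. Path 1 and path 2 lie too close to name a winner.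

What, then, distinguishes the two saddle points? Where does each lie between reactant and products? The transition state is central in both paths. How much of their change have the breaking bonds made on each path? The mean share of their change in bond order that the two breaking bonds have made at the transition state of path 1, 60%, and that at the transition state of path 2, 59%, are about the same. How evenly do the two bonds of a pair change? The synchronicity at the transition state of path 1, 0.95, is larger than that at the transition state of path 2, 0.80. At the transition state of path 2, C4-C9 is further along than C2-C8.

The two product pairs also differ in composition, and each has its own energy: the reaction energy in electronic energy between the separate, relaxed molecules of the two sides at ωB97M-V/def2-TZVP//B3LYP-D3(BJ)/def2-SVP in the gas phase on path 1, 16.4 kcal/mol, is higher than that on path 2, 14.0 kcal/mol. One further comparison concerns the barriers from the geometry optimisation: the barrier in electronic energy above the reactant at its lowest located minimum at B3LYP-D3(BJ)/def2-SVP in the gas phase on path 2, 35.3 kcal/mol, is lower than that on path 1, 37.0 kcal/mol.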